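Question: for the addition of `CC(C)=CC#N` to `O=c1cccco1`, which bonds change, where does the transition state lie, and how high is the barrier?

Start with the groups on the reacting atoms, using the labels of `O=c1o[cH:7][cH:8][cH:2][cH:3]1.C[C:6](C)=[CH:9]C#N>>C[C:6]1(C)[C@H:3]2C(=O)O[C@H:7]([CH:8]=[CH:2]2)[C@@H:9]1C#N`. In the ring partner, C7 is bonded to the ring oxygen and C3 is bonded to the carbonyl carbon of the lactone. Between them stand C8 and C2, each bearing one hydrogen, so C7, C8, C2 and C3 make a chain of four carbons. In the alkene partner, C6 carries two methyl groups, while C9 carries one hydrogen and the cyano group. The product is `C[C:6]1(C)[C@@H:3]2[CH:2]=[CH:8][C@@H:7](OC2=O)[C@@H:9]1C#N`. Two new bonds appear in it: C3-C6 forms and C7-C9 forms. They close a new ring of six carbons, and the lactone unit remains as a bridge between C3 and C7. In the drawn product the ring double bond stands between C8 and C2, and C6-C9 drops to a single bond.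

What would one expect from the structures alone? The forecaster reasoned that the lactone bridge is only carried along, so the path should run through a single transition state without any intermediate. On the sequence, the forecaster argued that C6 with its two methyl groups should be the harder carbon to bring up to C3 beside the carbonyl group. It reasoned that C9 bears only a hydrogen and the cyano group and that C7 next to the ring oxygen should be a willing partner, so C7-C9 was expected to change before C3-C6. For the height, the forecaster held that the ring must give up the delocalisation of its conjugated lactone, that a single cyano group should help the alkene only weakly, and that the dimethyl carbon would add to the cost. The forecaster judged that both bonds would still be forming at the top, so the transition state should be central.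

Now the path itself, with two conventions ahead of it: barriers are counted from the complex of the two partners; unless something else is named they are given in electronic energy, in the gas phase, at B3LYP-D3(BJ)/def2-SVP, and bond orders are Wiberg bond orders in the IAO basis.

Look at the two carbon-carbon contacts at the reactant end: 3% into the stretch of the path in which the bonds change, the electronic energy at B3LYP-D3(BJ)/def2-SVP in the gas phase stands at 15.2 kcal/mol above the complex of the two partners; C3-C6 is 2.69 Å long (bond order 0.05), C7-C9 is 2.61 Å long (0.05).

How high is the top? The calculation gives a barrier of 29.5 kcal/mol in electronic energy above the complex of the two partners at B3LYP-D3(BJ)/def2-SVP in the gas phase. Beside it stands a barrier of 31.2 kcal/mol in electronic energy above the complex of the two partners at ωB97M-V/def2-TZVP//B3LYP-D3(BJ)/def2-SVP in the gas phase. On the height, the blind forecast of 28.0 kcal/mol for the barrier in electronic energy above the complex of the two partners at B3LYP-D3(BJ)/def2-SVP in the gas phase came out 1.5 kcal/mol too low, which counts as a hit.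

Where does that top lie? In the calculation, the transition state comes at 48% of the stretch of the path in which the bonds change. On its position, the blind forecast that the transition state would be central holds: judged by how far the bond changes have come, the transition state is central.

Next, look at the same two contacts at the product end: 99% into the stretch of the path in which the bonds change, the electronic energy at B3LYP-D3(BJ)/def2-SVP in the gas phase stands at -0.3 kcal/mol above the complex of the two partners; C3-C6 is 1.72 Å long (bond order 0.86), C7-C9 is 1.64 Å long (0.91).

Is there any stop on the way? On the shape of the path, the blind forecast that the path would run in one stage holds: the path runs in one stage.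

Do the two new bonds change one after the other? The calculation finds that C7-C9 is half changed at 54% of the stretch of the path in which the bonds change, and that C3-C6 is half changed at 55% of that stretch. On the sequence, the blind forecast that C7-C9 would change before C3-C6 along the path stays open: the calculation does not settle it.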